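What happens at the hydroxyl group when the substrate meets the acetyl methylimidazolium and the acetate?

Let us read the drawing together: `C[C@]1([C@H](c2ccc(Cl)cc2)[OH:7])OC(=S)N(c2ccc(F)cc2)C1=O.Cn1cc[n+:1]([C:6](C)=O)c1.CC(=O)[O-:9]>>C[C@]1([C@H](c2ccc(Cl)cc2)[O:7][C:6](C)=O)OC(=S)N(c2ccc(F)cc2)C1=O.CC(=O)[OH:9].Cn1cc[n:1]c1`. O7 carries H7 and stands on a carbon that also bears a chlorophenyl ring. Next to that carbon lies a ring carbon with a methyl group, in a five-membered ring that also holds an oxygen, a carbon doubly bonded to sulfur, a nitrogen with a fluorophenyl ring, and a carbonyl carbon. C6 carries a methyl group and a doubly bonded oxygen, and it is joined to N1, a nitrogen of the positively charged ring whose other nitrogen bears a methyl group. O9 is an oxygen of the acetate, the one with the negative formal charge.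

The drawing shows an acyl transfer from an acyl imidazolium ion to an alcohol, with a carboxylate taking the proton.

O7-C6 forms, H7-O9 forms, C6-N1 breaks and O7-H7 breaks. None of these bonds lies in the five-membered ring of the substrate. Now we can put the open questions. How close do O7 and C6 stand at the saddle point? How long is C6-N1 there? Where does H7 stand between O7 and O9?

Take the transition state: the optimised structure has lengths of 2.10 Å for O7-C6 and 1.09 Å for H7-O9 and 1.50 Å for C6-N1 and 1.37 Å for O7-H7 in the transition structure. For comparison, the reactant side has C6-N1 measuring 1.47 Å at the path's reactant end and O7-H7 at 1.02 Å at the reactant end. On the product side the calculation gives an O7-C6 length of 1.36 Å at the end of the path and H7-O9 at 1.01 Å at the product end of the path.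

A second measure helps at the saddle point. Here, the Wiberg bond orders were taken from GFN2-xTB. At C6, which of the two changing bonds has the greater order, and which at H7? Around C6 the saddle point has a bond order of 0.25 for O7-C6 in the transition structure and a bond order of 0.84 for C6-N1. Around H7 the same structure has a bond order of 0.60 for H7-O9 and a bond order of 0.23 for O7-H7.

How high is the barrier, and where does the step end? For the energies, values are gas-phase electronic energy, counted from the path's first minimum; at the start of the path the molecules form one complex. Both energies and geometries were taken from OrbMol v2 (a neural network potential). The potential aims to copy ωB97M-V/def2-TZVPD. A small network taught on related steps at the potential's target DFT level corrected the electronic energies. The calculation finds an activation barrier of 4.0 kcal/mol. For the whole step it has a -23.8 kcal/mol reaction energy, between the two end minima, with the products still together as one complex. Just one starting conformer and arrangement of the partners was followed. Zero-point energy is not part of the electronic energies, while a hydrogen moves in this step. The drawing leaves out a hydrogen bond from the former H7 to N1, present at the end. The path ends with the imidazole off the carbon, and a shallow adduct in between cannot be ruled out at the reference level.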